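The groups on the reacting atoms can be read straight off the drawing: `COC(=O)[C:2]#[N+:3][N-:7]C.CCOC[C:9]#[CH:6]>>CCOC[c:9]1[c:2](C(=O)OC)[n:3][n:7](C)[cH:6]1`. The step drawn here, read from left to right, is a 1,3-dipolar cycloaddition of a nitrile imine to an alkyne. The nitrile imine `C[N-:7][N+:3]#[C:2]C(=O)OC` has a chain of three reacting atoms, C2, N3 and N7. C2 carries a methyl ester group and is joined to N3 by a triple bond. N3 bears the positive formal charge, and N7 bears the negative one along with a methyl group. The alkyne `[CH:6]#[C:9]COCC` is terminal: C6 carries a hydrogen, and C9 carries an ethoxymethyl group, whose methylene end stands on C9. Two bonds form between the two molecules, C2-C9 and N7-C6. The triple bonds C2-N3 and C9-C6 each become a bond of the new ring. The product `CCOC[c:9]1[cH:6][n:7](C)[n:3][c:2]1C(=O)OC` is a pyrazole, a five-membered ring closed through those two new bonds, with no formal charges in it and with N3 as the one ring atom that bears no group. Barriers from the complex of the two partners, in electronic energy, in the gas phase, on geometries optimised at B3LYP-D3(BJ)/def2-SVP. 11.2 kcal/mol at B3LYP-D3(BJ)/def2-SVP, 12.6 kcal/mol at ωB97M-V/def2-TZVP: this step's barrier moves by +1.4 kcal/mol between the two. The median move among 121 steps of its class computed alike is +1.7 kcal/mol; the middle eight tenths reach from +0.7 kcal/mol to +2.5 kcal/mol: this step lies inside that span. The barrier at ωB97M-V/def2-TZVP of a next step computed alike is estimated by its barrier at B3LYP-D3(BJ)/def2-SVP with the class's median added, give or take 1.0 kcal/mol: among the steps counted the allowance covered eight of ten or more. Two distances for this step: 1.4 kcal/mol between its barriers at B3LYP-D3(BJ)/def2-SVP and at ωB97M-V/def2-TZVP as they stand, 0.3 kcal/mol once the median is added (12.9 kcal/mol): the latter is within the allowance. The 121 steps counted include this step.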